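Note to self, one step worth keeping: `Oc1[c:4]([cH:7][cH:5]c(c1)S(=O)(N(S(=O)(c1cc(O)c(cc1)O)=O)CCC)=O)O.[CH3:6]>>CCCN(S(=O)(C1C=C([C:4]([C@@H:7]([CH3:6])[CH:5]=1)O)O)=O)S(=O)(=O)c1cc(c(O)cc1)O`.

The forecaster's first thought was that the methyl radical would attack C7 and trade some of the ring's stabilisation for a strong new sigma bond. That trade should pay overall, and the transition state should come early. The forecaster reasoned that the hydroxy group on C4 would sit on a spin-bearing position and help the developing radical through its lone pair. It reasoned that the sulfonimide group would make the ring electron-poor, and that the mildly nucleophilic methyl radical should then meet a slightly reduced barrier. The forecaster judged C7 unhindered with only a hydrogen on it. The barrier should land slightly under that of a plain benzene ring. The forecaster expected no dramatic reduction because an early transition state would feel only part of the product's stabilisation. Weak attraction between the separated partners might trim the barrier a little. The forecaster expected a slightly long forming C7-C6 distance at that early transition state.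

In kind, the step is an addition of a small carbon radical to a ring carbon of a six-membered aromatic ring.

The substrate has two hydroxy-bearing aryl rings on sulfonyl groups, and both sulfonyl groups sit on one nitrogen that also carries a propyl chain. Only the labelled ring changes as drawn. In the drawn product C7 carries the methyl carbon C6 and one hydrogen, and C4 carries a hydroxy group and the unpaired electron. The one new bond as drawn is C7-C6.

Now the calculation, starting with the ring around C7. The optimised reactant has C7-C4 of length 1.38 Å at the path's start and a C5-C7 distance of 1.39 Å in the path's first minimum. The transition state shows C7-C4 of length 1.41 Å at the saddle point and a C5-C7 distance of 1.41 Å in the transition state. The product has C7-C4 of length 1.49 Å at the end of the path and a C5-C7 distance of 1.50 Å at the path's product end. For the new bond, the product has a C7-C6 distance of 1.54 Å at the product end. The transition state has a C7-C6 distance of 2.18 Å in the transition state. The forecast of 2.29 Å for C7-C6 lay 0.11 Å too long.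

Energies next, with one convention to remember: the scale is gas-phase electronic energy, from the separated molecules. A neural network potential named OrbMol v2 yielded the coordinates and energies.

For the whole step the calculation finds a reaction energy of -17.7 kcal/mol between the separated, relaxed molecules of the two sides. Addition of the methyl radical at C7 faces a barrier that comes to 7.3 kcal/mol. The blind forecast of 6.5 kcal/mol for the barrier came out 0.8 kcal/mol too low. The barrier rests on one starting conformer. The potential stands in for ωB97M-V with def2-TZVPD. The energy of the separated reactants was raised by four tenths of a kcal/mol, to match DFT on related steps.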